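`O=c1o[cH:6][cH:5][cH:9][cH:8]1.c1cc([CH:1]=[CH2:2])ccn1>>O=C1O[C@H:6]2[CH:5]=[CH:9][C@@H:8]1[C@H:1](c1ccncc1)[CH2:2]2`

`O=c1o[cH:6][cH:5][cH:9][cH:8]1.C1CC1[CH:1]=[CH2:2]>>O=C1O[C@@H:6]2[CH:5]=[CH:9][C@H:8]1[C@@H:1](C1CC1)[CH2:2]2`

Taken from left to right as drawn, the one reaction is a Diels-Alder reaction of a 2-pyrone with an alkene and so is the other.

The 4-pyridyl member and the cyclopropyl member start from the same pyrone: a six-membered ring of five carbons and one oxygen, with a carbonyl group on the carbon next to that oxygen. On the left-hand side of each reaction, this pyrone stands beside a separate alkene, whose two carbons are C1 and C2. C2 is a methylene end, and C1 carries the group. On the right-hand side of each reaction there is one molecule.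

The right-hand side has two bonds that the left-hand side lacks, the same two in both members: C8-C1 and C6-C2. C8 is the pyrone carbon next to the carbonyl carbon, and C6 is the pyrone carbon next to the ring oxygen. No link between two atoms is gone. C1-C2 drops to a single bond, as do C8-C9 and C5-C6, and C9-C5 rises to a double bond. The product is a bridged bicycle, with the carbonyl carbon and the ring oxygen forming the bridge between C8 and C6.

The one thing that differs is the group on the alkene. In the 4-pyridyl member it is a ring of five carbons and one nitrogen, joined through the carbon opposite the nitrogen. In the cyclopropyl member it is a three-membered ring of carbons. On the left-hand side, the group sits directly on C1, an atom of the alkene. On the right-hand side, it sits on the same atom, now bonded to both C8 and C2.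

Neither kind of energy has structures of its own: structures and harmonic frequencies are those of B3LYP-D3(BJ)/def2-SVP; lower means more negative or less positive, and a lower member is named only where the two differ by more than 1.0 kcal/mol; both reaction energies are defined alike: the difference between the separate, relaxed molecules of the two sides, with the left-hand side subtracted; the level B3LYP-D3(BJ)/def2-SVP and the gas phase are common to the four reaction energies; free energy is meant at 298.15 K, with each molecule as an ideal gas at 1 atm; two molecules end as one in both reactions: translation and rotation are given up for vibration, a loss of entropy that the free energy counts and the electronic energy does not.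

Taken in electronic energy, the reaction energy is -23.4 kcal/mol in the 4-pyridyl member's case and -25.6 kcal/mol in the cyclopropyl member's; the difference comes to 2.2 kcal/mol, and the lower value belongs to the cyclopropyl member.

In free energy the reaction energy of the 4-pyridyl member is -4.6 kcal/mol and that of the cyclopropyl member -7.0 kcal/mol, so that the cyclopropyl member lies 2.4 kcal/mol lower.

The cyclopropyl member's reaction energy less the 4-pyridyl member's equals the energy of an exchange on paper, in which the cyclopropyl member's reaction runs forwards and the 4-pyridyl member's backwards.

The shifts from electronic energy to free energy are +18.8 kcal/mol (the 4-pyridyl member) and +18.6 kcal/mol (the cyclopropyl member); the difference between the two changes by 0.2 kcal/mol, from -2.2 kcal/mol to -2.4 kcal/mol.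

In this class, where 178 pairs of 125 reactions are counted, the median shift of a reaction energy is 18.7 kcal/mol in size, the median change of a difference 0.3 kcal/mol; eight in ten differences change by 0.7 kcal/mol or less; a lower member can be named in electronic energy in 124 pairs: in free energy the same member is lower in 109, the other in none, and the call is too close in 15; this pair is part of that count.

For one more pair from the class, carry the difference in electronic energy over unchanged; eight times out of ten the difference in free energy lies within 0.7 kcal/mol of that; the ranking is kept in 109 of 124 ranked pairs; one reaction energy alone shifts by 18.7 kcal/mol in the median, at least double the 0.3 kcal/mol of a difference; agreement between the two settings is counted; the accuracy of the harmonic treatment is a separate matter.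

This pair: a change of 0.2 kcal/mol in the difference, within the 0.7 kcal/mol that covers eight pairs in ten; and the cyclopropyl member keeps the lower reaction energy from electronic energy to free energy.

How often such an estimate holds was counted on some computed cases of the class; for further cases it may hold less often.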